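Question: which bonds change when the two molecules of this step combine, and what barrier does the calculation find for it?

As drawn in `FC(F)(F)[C:9]#[N+:6][O-:5].O=C1C=C(Br)C(=O)[CH:8]=[CH:1]1>>O=C1C=C(Br)C(=O)[C@H:8]2[C:9](C(F)(F)F)=[N:6][O:5][C@@H:1]12`, a trifluoromethyl group sits on C9 of the first molecule, and a bromine atom sits on the ring of the second, on the ring double bond that does not react.

As drawn, from left to right, this step is a 1,3-dipolar cycloaddition of a nitrile oxide to an alkene.

In the nitrile oxide, C9 is joined to N6 by a triple bond, and N6 carries O5. The formal charges are positive on N6 and negative on O5. The alkene partner is a quinone: a six-membered ring of carbon atoms with two carbonyl groups at opposite ring positions and two carbon-carbon double bonds between them. C1 and C8 are the two ends of the double bond without bromine. Each bears one hydrogen and is bonded to a carbonyl carbon. The two ends differ: the carbonyl carbon beside C8 is also bonded to the bromine-bearing carbon, while the carbonyl carbon beside C1 is also bonded to the ring carbon that bears hydrogen.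

Two bonds form in this step, C9-C8 and O5-C1. C9-N6 drops to a double bond, and C8-C1 drops to a single bond. As drawn, then, the carbon end of the nitrile oxide goes to C8 and its oxygen end to C1. At the transition state the reacting atoms C9, N6, O5, C1 and C8 form a ring of five atoms.

The product is neutral at every atom and has a new five-membered ring, fused to the six-membered ring along C8-C1. In it, C1 bears O5 and its hydrogen, C8 bears C9 and its hydrogen, and C9 still carries the trifluoromethyl group. The bromine and both carbonyl groups stand as in the quinone.

B3LYP-D3(BJ)/def2-SVP for energies, geometries and harmonic frequencies alike, ideal gases at 298.15 K and 1 atm each; in this class two molecules meet at the saddle point, and barriers count from the separated molecules. Added here are the changes in zero-point energy and thermal enthalpy and the entropy term, which is minus the temperature times the change in entropy. A correction of +14.5 kcal/mol leads from 5.5 kcal/mol in electronic energy to 20.0 kcal/mol in free energy. The entropy term alone comes to +14.4 kcal/mol: at the saddle point two molecules move as one unit, and free motion has turned into vibration. Over 1,460 counted reactions of the class: a median of +13.2 kcal/mol, +11.6 kcal/mol to +14.5 kcal/mol for four in five; here it lies at the upper end of that range. Among these reactions a correction of +13.2 kcal/mol brought the electronic barrier to the one in free energy, within a margin of 1.6 kcal/mol, in at least four cases in five. For this reaction the sum is 18.7 kcal/mol, the computed barrier 20.0 kcal/mol: a gap of 1.3 kcal/mol, inside the margin.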